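On the left of `CC(=O)[CH:3]=[N+:7]=[N-:9].CC(C)[C:8]#[CH:5]>>CC(=O)[C@H:3]1[N:7]=[N:9][C:8](C(C)C)=[CH:5]1`, C3 of the diazo unit carries an acetyl group and one hydrogen, C8 of the alkyne carries an isopropyl group, and C5 at the alkyne's end carries hydrogen. As drawn, from left to right, this step is a 1,3-dipolar cycloaddition of a diazo compound to an alkyne. Two bonds form, C3-C5 and N9-C8, and the product holds a ring of five atoms. C3-N7 drops to a single bond, and C5-C8, triple in the alkyne, stands double in the product. The forecaster reasoned that the acetyl group pulled electron density out of the dipole. The forecaster judged the alkyne essentially unactivated. The forecaster concluded that neither partner was polarized to suit the other, so the barrier should be typical of a stabilized diazo compound meeting a simple alkyne. The forecaster expected two new ring bonds at the expense of two pi bonds to make the step strongly exothermic. It reasoned that the lost conjugation between the acetyl group and the dipole would temper that gain. The next question is how high the saddle point stands. Here, unless something else is named, an energy here is an electronic energy at ωB97M-V/def2-TZVP on geometries from B3LYP-D3(BJ)/def2-SVP in the gas phase, and a barrier is counted from the separated molecules. In the calculation the step has a barrier in electronic energy above the separated molecules at ωB97M-V/def2-TZVP//B3LYP-D3(BJ)/def2-SVP in the gas phase that comes to 18.0 kcal/mol. As for the height of this climb, the blind forecast of 23.0 kcal/mol for the barrier in electronic energy above the separated molecules at ωB97M-V/def2-TZVP//B3LYP-D3(BJ)/def2-SVP in the gas phase was 5.0 kcal/mol too high. The next kind of energy brings a barrier in electronic energy with zero-point energy above the separated molecules at ωB97M-V/def2-TZVP//B3LYP-D3(BJ)/def2-SVP in the gas phase that comes to 19.0 kcal/mol. Then comes a barrier in enthalpy above the separated molecules at ωB97M-V/def2-TZVP//B3LYP-D3(BJ)/def2-SVP in the gas phase that comes to 18.5 kcal/mol. The quantity that enters the rate of a step is the difference between its transition state and its starting point, with heat and disorder both weighed in. The harmonic treatment brings a barrier in free energy (harmonic, 1 atm) above the separated molecules at ωB97M-V/def2-TZVP//B3LYP-D3(BJ)/def2-SVP in the gas phase that comes to 31.3 kcal/mol. The treatment of low modes brings a barrier in free energy (low modes after Grimme, 1 atm) above the separated molecules at ωB97M-V/def2-TZVP//B3LYP-D3(BJ)/def2-SVP in the gas phase that comes to 32.2 kcal/mol. A change of standard state gives a barrier in free energy (harmonic, 1 M) above the separated molecules at ωB97M-V/def2-TZVP//B3LYP-D3(BJ)/def2-SVP in the gas phase that comes to 29.4 kcal/mol. Both changes at once give a barrier in free energy (low modes after Grimme, 1 M) above the separated molecules at ωB97M-V/def2-TZVP//B3LYP-D3(BJ)/def2-SVP in the gas phase that comes to 30.3 kcal/mol. The count can also start elsewhere, at the complex that the two molecules form. From that zero the step has a barrier in electronic energy above the complex of the two partners at ωB97M-V/def2-TZVP//B3LYP-D3(BJ)/def2-SVP in the gas phase that comes to 22.5 kcal/mol. The same zero also yields a barrier in free energy (low modes after Grimme, 1 atm) above the complex of the two partners at ωB97M-V/def2-TZVP//B3LYP-D3(BJ)/def2-SVP in the gas phase that comes to 24.4 kcal/mol. Counted from the complex of the two partners the barrier in electronic energy at B3LYP-D3(BJ)/def2-SVP in the gas phase is 5.8 kcal/mol higher than counted from the separated molecules. The depth of the complex is no sharp number here: in a double-zeta basis close partners borrow each other's basis functions, and that lowers both the complex and the transition state by a few kcal/mol against the separated molecules. The step leads to a stable ring. The two sides have a -50.1 kcal/mol reaction energy in electronic energy between the separate, relaxed molecules of the two sides at ωB97M-V/def2-TZVP//B3LYP-D3(BJ)/def2-SVP in the gas phase. The path has a -45.8 kcal/mol reaction energy in electronic energy between the minima at the two ends of the path at ωB97M-V/def2-TZVP//B3LYP-D3(BJ)/def2-SVP in the gas phase. Its two ends also show a -41.8 kcal/mol reaction energy in electronic energy between the minima at the two ends of the path at B3LYP-D3(BJ)/def2-SVP in the gas phase. The blind forecast of -42.0 kcal/mol for the reaction energy in electronic energy between the separate, relaxed molecules of the two sides at ωB97M-V/def2-TZVP//B3LYP-D3(BJ)/def2-SVP in the gas phase was 8.1 kcal/mol too high.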